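`COCc1cccc[c:2]1-[c:8]1[n:6][o:1][c:7](=O)[o:3]1>>COCc1cccc[c:2]1[N:6]=[C:8]=[O:3].O=[C:7]=[O:1]`

`O=[c:7]1[o:1][n:6][c:8](-[c:2]2ccccc2Cc2ccccc2)[o:3]1>>O=[C:7]=[O:1].c1ccc(Cc2cccc[c:2]2[N:6]=[C:8]=[O:3])cc1`

The pair shown is made of two reactions of a single class: from left to right as drawn, a loss of carbon dioxide from a dioxazolone to an isocyanate (the Lossen type) each time.

Same in both: the labelled atoms and what happens to them. On the left-hand side of the methoxymethyl member and of the benzyl member stands one molecule, a benzene ring joined at C2 to C8 of a five-membered ring. That five-membered ring runs C8, N6, O1, C7, O3 and closes back on C8, and C7 carries a further oxygen as a carbonyl. On the right-hand side stand two molecules: carbon dioxide, made up of C7, O1 and the carbonyl oxygen, and the isocyanate, whose benzene ring carries the chain N6, C8, O3 at C2.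

New on the right-hand side: the C2-N6 bond. Gone from it: C2-C8, N6-O1 and C7-O3, and with them the five-membered ring. C8-O3 rises to a double bond, and O1-C7 does too.

Now the one group that is changed. The methoxymethyl member has a methoxymethyl group, a methylene carrying a methoxy group. The benzyl member has a benzyl group, a methylene carrying a phenyl ring. In each member the group sits on the ring carbon next to C2, on both sides of the reaction. It is therefore next to an atom whose bonds change, and none of its own atoms is among the labelled ones.

The same structures, those optimised at B3LYP-D3(BJ)/def2-SVP, are used at both levels; which member has the lower, that is the more negative, reaction energy is said only for differences above 1.0 kcal/mol; what is compared throughout is the electronic reaction energy in the gas phase; a reaction energy is, for both members, the difference between the separate, relaxed molecules of the two sides, left-hand side subtracted from right-hand side.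

For the reaction energy at B3LYP/def2-SVP the calculation returns -45.0 kcal/mol for the methoxymethyl member and -47.5 kcal/mol for the benzyl member: the benzyl member is lower in reaction energy by 2.5 kcal/mol.

Taken at B3LYP-D3(BJ)/def2-SVP, the reaction energy is -42.5 kcal/mol in the methoxymethyl member's case and -42.9 kcal/mol in the benzyl member's; the two differ by 0.4 kcal/mol: too close to call.

The benzyl member's reaction energy less the methoxymethyl member's equals the energy of an exchange on paper, in which the benzyl member's reaction runs forwards and the methoxymethyl member's backwards.

The shifts from B3LYP/def2-SVP to B3LYP-D3(BJ)/def2-SVP are +2.5 kcal/mol (the methoxymethyl member) and +4.6 kcal/mol (the benzyl member); the difference was -2.5 kcal/mol and becomes -0.4 kcal/mol: a change of 2.1 kcal/mol.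

For 269 pairs from 190 reactions of the class, this change of level shifts a reaction energy by 3.5 kcal/mol and the difference within a pair by 0.1 kcal/mol, median sizes; in eight pairs out of ten the difference changes by at most 0.3 kcal/mol; 106 pairs can be ranked at B3LYP/def2-SVP, and at B3LYP-D3(BJ)/def2-SVP the ranking is unchanged in 96, reversed in none and lost, as too close, in 10; this pair is part of that count.

For one more pair from the class, the difference at B3LYP-D3(BJ)/def2-SVP can be put equal to the one at B3LYP/def2-SVP, a rule that is off by 0.3 kcal/mol or less eight times out of ten; the lower member stays the lower in 96 of 106 pairs that can be ranked; single reaction energies are shifted at least twice as much, 3.5 kcal/mol against 0.1 kcal/mol in the median; the 0.3 kcal/mol reflects how the differences scatter, not how accurate either level is.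

For this pair the rule is off by 2.1 kcal/mol, a miss outside the 0.3 kcal/mol that covers eight pairs in ten; the benzyl member lies lower at B3LYP/def2-SVP, while at B3LYP-D3(BJ)/def2-SVP no lower member can be named.

How often such an estimate holds was counted on some computed cases of the class; for further cases it may hold less often.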